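Look at the reactant `C/[CH:9]=[C:7](/C)[C:8](=[O:4])[NH2:6]` before anything else. C8 is a carbonyl carbon: it carries the oxygen O4 and the amino nitrogen N6, and it is bonded to C7. C7 bears a methyl group and is joined by a double bond to C9, which carries a methyl group and one hydrogen. Now look at the product `C[C@H:9]([C:7](C)=[C:8]=[O:4])[NH2:6]`. Where has the nitrogen gone? It sits on C9. So you can read the changes straight off the two drawings. The bond C8-N6 breaks, and N6-C9 forms. C7-C9 drops to a single bond, and C8-C7 rises to a double bond, so that C7, C8 and O4 now stand in a row of two double bonds. What do the reacting atoms look like at the saddle point? N6, C8, C7 and C9 form a four-membered ring there, and C8-O4 lies outside it.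

You now have the step; what you lack is its height. How high is the barrier for moving the amino group across, and how does the number depend on the level named with it? A word on conventions before any number: energies are given in electronic energy at B3LYP-D3(BJ)/def2-SVP in the gas phase, unless something else is named, and a barrier is counted from the minimum at the reactant end of the path. The saddle point and the minima on both sides were optimised at B3LYP-D3(BJ)/def2-SVP, and every other level is a single point on those structures.

Take the barriers one level after another: with the saddle point and the minima on both sides kept as optimised at B3LYP-D3(BJ)/def2-SVP, the barrier in electronic energy above the minimum at the reactant end of the path in the gas phase comes to 60.8 kcal/mol at B3LYP-D3(BJ)/def2-SVP, 60.7 kcal/mol at B3LYP/def2-SVP and 62.4 kcal/mol at ωB97M-V/def2-TZVP.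

And the energy of the reaction itself? For the geometry's own level the calculation finds a reaction energy in electronic energy between the minima at the two ends of the path at B3LYP-D3(BJ)/def2-SVP in the gas phase that comes to 25.1 kcal/mol. Next comes a reaction energy in electronic energy between the minima at the two ends of the path at B3LYP/def2-SVP//B3LYP-D3(BJ)/def2-SVP in the gas phase that comes to 25.1 kcal/mol. The third level yields a reaction energy in electronic energy between the minima at the two ends of the path at ωB97M-V/def2-TZVP//B3LYP-D3(BJ)/def2-SVP in the gas phase that comes to 22.7 kcal/mol.

Now the shifts of the barrier against the geometry's own level. What does the dispersion term do? Here, at B3LYP-D3(BJ)/def2-SVP, in electronic energy, the D3(BJ) dispersion term moves the barrier, counted from the minimum at the reactant end of the path, by 0.1 kcal/mol, which counts as about the same. And the third level? As the single points have it, going from B3LYP-D3(BJ)/def2-SVP to ωB97M-V/def2-TZVP//B3LYP-D3(BJ)/def2-SVP, in electronic energy in the gas phase, raises the barrier, counted from the minimum at the reactant end of the path, by 1.6 kcal/mol.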